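The four-membered ring in `O=[C:2]1[CH:5]=[C:1](Cl)[C@@H:9]1C1OCCO1` carries a carbonyl group at C2, a chlorine atom at C1 and, at the saturated carbon C9, a five-membered ring holding two oxygen atoms. C5, the remaining ring carbon, bears a hydrogen atom and lies between C2 and C1, while C9 is bonded to both C2 and C1. With the labels in place, the step is drawn as `O=[C:2]1[CH:5]=[C:1](Cl)[C@@H:9]1C1OCCO1>>O=[C:2]=[CH:5]/[C:1](Cl)=[CH:9]\C1OCCO1`.

As drawn, from left to right, this step is an electrocyclic ring opening of a cyclobutenone to a vinylketene.

In the drawn product the C2-C9 bond is lost, C2-C5 rises to a double bond, C1-C9 rises to a double bond and C5-C1 drops to a single bond.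

The forecaster reasoned that opening the four-membered ring would release stored energy. It thought that the cumulated ketene would cost energy in turn, and that these two effects would nearly cancel. The chlorine on C1 should lower the barrier slightly by weakening the ring double bond. The forecaster expected the oxygen-bearing ring on C9 to help the developing conjugation at the saddle point. The carbonyl group should also help by polarizing the breaking bond. The forecaster concluded that the barrier would lie a little under that of unsubstituted cyclobutenone openings. It expected a nearly thermoneutral step ending slightly uphill because the ketene would not fully recover the cost of losing the conjugated enone.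

Barriers are counted from the reactant at its lowest located minimum; unless something else is named they are given in electronic energy, in the gas phase, at ωB97M-V/def2-TZVP//B3LYP-D3(BJ)/def2-SVP. For this saddle point the calculation gives a barrier in electronic energy above the reactant at its lowest located minimum at ωB97M-V/def2-TZVP//B3LYP-D3(BJ)/def2-SVP in the gas phase that comes to 29.0 kcal/mol. The blind forecast of 27.0 kcal/mol for the barrier in electronic energy above the reactant at its lowest located minimum at ωB97M-V/def2-TZVP//B3LYP-D3(BJ)/def2-SVP in the gas phase was 2.0 kcal/mol too low, which counts as a hit.

A second starting point lies on the path itself, with a barrier in electronic energy above the minimum at the reactant end of the path at ωB97M-V/def2-TZVP//B3LYP-D3(BJ)/def2-SVP in the gas phase that comes to 28.6 kcal/mol.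

The same geometries can also be taken through other levels. The barrier in electronic energy above the reactant at its lowest located minimum in the gas phase, always with the saddle point and the minima on both sides as optimised at B3LYP-D3(BJ)/def2-SVP, comes to 25.7 kcal/mol at B3LYP-D3(BJ)/def2-SVP, 27.9 kcal/mol at M06-2X/6-311+G(d,p), 29.7 kcal/mol at M06-2X/6-31G(d), 28.8 kcal/mol at PBE0-D3(BJ)/def2-SVP and 29.0 kcal/mol at ωB97M-V/def2-TZVP. Each of these can then be set against the level of the geometries. Going from B3LYP-D3(BJ)/def2-SVP to M06-2X/6-31G(d)//B3LYP-D3(BJ)/def2-SVP, in electronic energy in the gas phase, raises the barrier, counted from the reactant at its lowest located minimum, by 4.0 kcal/mol. Next, going from B3LYP-D3(BJ)/def2-SVP to M06-2X/6-311+G(d,p)//B3LYP-D3(BJ)/def2-SVP, in electronic energy in the gas phase, raises the barrier, counted from the reactant at its lowest located minimum, by 2.3 kcal/mol. The remaining comparison is that going from B3LYP-D3(BJ)/def2-SVP to PBE0-D3(BJ)/def2-SVP//B3LYP-D3(BJ)/def2-SVP, in electronic energy in the gas phase, raises the barrier, counted from the reactant at its lowest located minimum, by 3.2 kcal/mol.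

The continuum models come at the end of this survey. Going from the gas phase to a conductor-like polarizable continuum model of toluene at B3LYP-D3(BJ)/def2-SVP, in electronic energy, moves the barrier, counted from the reactant at its lowest located minimum, by 0.5 kcal/mol, which counts as about the same, and going from the gas phase to the SMD (solvation model based on density) continuum model of toluene at B3LYP-D3(BJ)/def2-SVP, in electronic energy, moves the barrier, counted from the reactant at its lowest located minimum, by 0.7 kcal/mol, which counts as about the same. For the polar medium the picture has two entries as well. Going from the gas phase to a conductor-like polarizable continuum model of acetonitrile at B3LYP-D3(BJ)/def2-SVP, in electronic energy, moves the barrier, counted from the reactant at its lowest located minimum, by 0.8 kcal/mol, which counts as about the same, and going from the gas phase to the SMD (solvation model based on density) continuum model of acetonitrile at B3LYP-D3(BJ)/def2-SVP, in electronic energy, moves the barrier, counted from the reactant at its lowest located minimum, by 0.8 kcal/mol, which counts as about the same.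

The step leads to the open ketene. The opening has a 1.8 kcal/mol reaction energy in electronic energy between the minima at the two ends of the path at ωB97M-V/def2-TZVP//B3LYP-D3(BJ)/def2-SVP in the gas phase. It also has a -1.1 kcal/mol reaction energy in electronic energy between the minima at the two ends of the path at B3LYP-D3(BJ)/def2-SVP in the gas phase. The separated species show a 0.4 kcal/mol reaction energy in electronic energy between the separate, relaxed molecules of the two sides at ωB97M-V/def2-TZVP//B3LYP-D3(BJ)/def2-SVP in the gas phase. The blind forecast of 3.0 kcal/mol for the reaction energy in electronic energy between the separate, relaxed molecules of the two sides at ωB97M-V/def2-TZVP//B3LYP-D3(BJ)/def2-SVP in the gas phase was 2.6 kcal/mol too high.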